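`CC[N:2]=[N+:5]=[N-:8].COC(=O)CC[C:1]#[CH:4]>>CC[n:2]1[n:5][n:8][cH:4][c:1]1CCC(=O)OC`

`CC[N:2]=[N+:5]=[N-:8].c1coc(C[C:1]#[CH:4])n1>>CC[n:2]1[n:5][n:8][cH:4][c:1]1Cc1ncco1`

As drawn, from left to right, either reaction is a 1,3-dipolar cycloaddition of an azide to an alkyne.

Both reactions start from the same azide, ethyl azide, and both use a terminal alkyne. The ethyl group sits on N2, and the azide chain runs from N2 through N5 to N8. In the alkyne, C4 carries the hydrogen and C1 carries a methylene carbon, and that methylene is common to both reactions. Two new bonds form in each case: N2-C1 and N8-C4. No bond breaks outright: N2-N5, N5-N8 and C1-C4 all stay between the same atoms and end up as bonds of the new ring.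

The one change lies on that methylene. In the (methoxycarbonyl)methyl member it carries a further methylene capped by a methyl ester. In the oxazol-2-yl member it carries an oxazole ring, a ring of five atoms, joined through the carbon between the ring oxygen and the ring nitrogen. Either way, the changed group stands one carbon away from C1, off the reacting atoms themselves.

Each product is a triazole, a ring of five atoms made up of N2, N5, N8, C4 and C1. It has the ethyl group on N2, the side chain on C1 and the hydrogen on C4.

Every barrier below is an electronic energy at B3LYP-D3(BJ)/def2-SVP; no lower barrier is named where the two lie within 1.0 kcal/mol; the zero of both barriers is the separated molecules; no structure is optimised anew in the solvent model: the geometries are the gas-phase ones. For the (methoxycarbonyl)methyl member the barrier in the gas phase is 12.6 kcal/mol, for the oxazol-2-yl member it is 10.2 kcal/mol; the oxazol-2-yl member's is the lower by 2.4 kcal/mol. The (methoxycarbonyl)methyl member comes to a barrier of 14.2 kcal/mol in a conductor-like polarizable continuum model of toluene, the oxazol-2-yl member to one of 11.8 kcal/mol, a gap of 2.4 kcal/mol with the oxazol-2-yl member as the lower. The change from the gas phase to the conductor-like model of toluene moves the (methoxycarbonyl)methyl member's barrier by +1.6 kcal/mol and the oxazol-2-yl member's by +1.6 kcal/mol: taken as the oxazol-2-yl member's barrier less the (methoxycarbonyl)methyl member's, the gap is -2.4 kcal/mol before the change and after, the same to the tenth. Across 420 counted pairs of 327 reactions in this class, a gap moves by 0.2 kcal/mol in the median where a barrier moves by 1.2 kcal/mol (sizes alone), and by 0.5 kcal/mol or less in eight pairs of ten; the order that is called in the gas phase, in 226 pairs, stands in the conductor-like model of toluene in 201, is turned round in none and is too close to call in 25; this pair is one of those counted. As for a further pair of this class, the gap in the gas phase carries over to the conductor-like model of toluene as it is, within 0.5 kcal/mol in eight cases of ten; a barrier by itself moves by 1.2 kcal/mol in the median, at least twice as far as a gap (0.2 kcal/mol); these numbers leave aside how near the continuum model comes to the truth. Worked on this pair: a move of 0.0 kcal/mol, within the allowance of 0.5 kcal/mol; and the order stands: the lower barrier is the oxazol-2-yl member's in the gas phase and in the conductor-like model of toluene.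

How often such an estimate holds was counted on some computed cases of the class; for further cases it may hold less often.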